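Look at the two molecules and start with what stands on the atoms that react. In `C[N-:2][N+:9]#[C:3]C(F)(F)F` a methyl group stands on N2, which carries the formal negative charge. N2 is joined to N9, which carries the formal positive charge, and N9 is triple-bonded to C3, which bears a trifluoromethyl group. In `Clc1cccc([C:1]#[N:4])c1` you find the cyano group, C1 triple-bonded to N4, attached through C1 to a benzene ring. That ring has a chlorine meta to the cyano group. Written out in full, the reaction is `C[N-:2][N+:9]#[C:3]C(F)(F)F.Clc1cccc([C:1]#[N:4])c1>>C[n:2]1[n:9][c:3](C(F)(F)F)[n:4][c:1]1-c1cccc(Cl)c1`. As drawn, from left to right, this step is a 1,3-dipolar cycloaddition of a nitrile imine to a nitrile. Which bonds are new? C3-N4 forms, joining the carbon with the trifluoromethyl group to the nitrile nitrogen. N2-C1 forms, joining the nitrogen with the methyl group to the nitrile carbon. And what of the two triple bonds? C3-N9 and N4-C1, each drawn triple in its reactant, are bonds of a ring in the product `C[n:2]1[n:9][c:3](C(F)(F)F)[n:4][c:1]1-c1cccc(Cl)c1`. That ring is new: it has five members, three nitrogens and two carbons, and the product has no formal charges. What does each reacting atom bear now? N2 has the methyl group, C3 the trifluoromethyl group, and C1 the chlorinated benzene ring. On geometries from B3LYP-D3(BJ)/def2-SVP throughout: electronic energies in the gas phase, with barriers from the separated molecules. Between B3LYP-D3(BJ)/def2-SVP and B3LYP-D3(BJ)/def2-TZVP this step's barrier moves by +4.1 kcal/mol: from 3.9 kcal/mol to 8.0 kcal/mol. In its class, 39 steps computed alike, the same change comes to +3.6 kcal/mol in the median and to between +2.6 kcal/mol and +4.2 kcal/mol in eight of ten: this step lies inside that span. What carries over to a next step computed alike is the barrier at B3LYP-D3(BJ)/def2-SVP plus the class's median, with an allowance of 1.0 kcal/mol, as an estimate of the barrier at B3LYP-D3(BJ)/def2-TZVP: it held in eight of ten or more of these steps. With nothing added this step's barriers at B3LYP-D3(BJ)/def2-SVP and at B3LYP-D3(BJ)/def2-TZVP lie 4.1 kcal/mol apart; with the median added the sum reads 7.5 kcal/mol and misses by 0.5 kcal/mol: within the allowance. This step belongs to the 39 steps counted.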